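Note to self: start with what sits on the reacting atoms. In `C[c:9]1nc[cH:4][n:6][n:5]1`, a six-membered ring with three nitrogens, C9 carries a methyl group and has N5 and an unlabelled ring nitrogen as neighbours, while C4 carries a hydrogen and has N6 and an unlabelled ring carbon as neighbours. N5 and N6 are bonded to each other and carry nothing beyond the ring. In the alkyne `COc1ccc([C:2]#[CH:3])cc1`, C2 carries a para-methoxyphenyl group and C3 carries a hydrogen. The step as drawn is `C[c:9]1nc[cH:4][n:6][n:5]1.COc1ccc([C:2]#[CH:3])cc1>>COc1ccc(-[c:2]2[cH:4]cn[c:9](C)[cH:3]2)cc1.[N:6]#[N:5]`.

As drawn, from left to right, this step is a Diels-Alder reaction of a triazine or pyridazine with an alkyne in which dinitrogen leaves in the same kinetic step. From the saddle point the path followed at this level leads down to the aromatic ring and dinitrogen and passes the bicyclic adduct's geometry without stopping at a minimum.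

C9 and C4 stand across the ring from each other, and these two carbons take up the alkyne: C9-C3 forms and C4-C2 forms. That pairs the methyl-bearing carbon with the hydrogen-bearing alkyne end, and the hydrogen-bearing ring carbon with the aryl-bearing alkyne end. The C2-C3 triple bond becomes an aromatic bond, C9-N5 breaks and N6-C4 breaks, and N5 and N6 leave the ring as dinitrogen, joined by a triple bond. The new ring is a pyridine, its one nitrogen the unlabelled one from the triazine. In it C9 bears the methyl group and stands next to that nitrogen, C2 bears the para-methoxyphenyl group, and C3, between C9 and C2, bears a hydrogen, as does C4.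

On geometries from B3LYP-D3(BJ)/def2-SVP throughout: electronic energies in the gas phase, with barriers from the separated molecules. 20.2 kcal/mol at B3LYP-D3(BJ)/def2-SVP, 23.0 kcal/mol at B3LYP-D3(BJ)/def2-TZVP: this step's barrier moves by +2.8 kcal/mol between the two. In its class the 296 steps computed alike have a median move of +3.5 kcal/mol; eight of ten moves range from +2.7 kcal/mol to +5.0 kcal/mol: this step lies inside that span. Take the barrier at B3LYP-D3(BJ)/def2-SVP of a next step computed alike and add the median of its class; the barrier at B3LYP-D3(BJ)/def2-TZVP should lie within 1.5 kcal/mol of that: for eight of ten or more of the counted steps the allowance was enough. On this step itself the barrier at B3LYP-D3(BJ)/def2-SVP lies 2.8 kcal/mol from the one at B3LYP-D3(BJ)/def2-TZVP; the median added brings it to 23.7 kcal/mol, 0.7 kcal/mol away: within the allowance. This step is not among the 296 steps counted.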